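A synthetic chemist starts with the groups on the reacting atoms, and they can be read straight off the drawing: `CC(=O)N(C)[C:9](=[CH2:8])[CH-:1][N+:7](C)=[CH2:4]>>CC(=O)N(C)[C:9]1=[CH:1][N:7](C)[CH2:4][CH2:8]1`. The step drawn here, read from left to right, is a 1,5-electrocyclisation of a C-vinyl azomethine ylide. The open-chain reactant `[CH2:8]=[C:9]([CH-:1][N+:7](=[CH2:4])C)N(C)C(C)=O` has a positive charge on N7 and a negative charge on C1, and N7 bears a methyl group as well as its double bond to the methylene end C4. C9 bears an amide nitrogen, which in turn carries a methyl group and an acetyl group, and C9 is double-bonded to the second methylene end, C8. Each of C4 and C8 has two hydrogens as its only substituents in the reactant, so neither end of the coming bond carries a group of its own. The product `CC(=O)N(C)[C:9]1=[CH:1][N:7](C)[CH2:4][CH2:8]1` is a neutral molecule with a five-membered ring that contains one nitrogen. The new bond is C4-C8, between the two methylene ends, and it closes that ring. N7-C4 drops to a single bond, and C9-C8 drops to a single bond. C1-C9 rises to a double bond inside the ring, with the amide nitrogen on C9 and the ring nitrogen N7 on C1. Neither formal charge of the reactant remains on the product side. Energies, geometries and harmonic frequencies alike come from B3LYP-D3(BJ)/def2-SVP, gas phase; in this class one molecule becomes another; a reaction energy here is the product side's energy less the reactant side's, taken between the reactant and the product, each at its lowest located minimum; 298.15 K, every species an ideal gas at 1 atm. In electronic energy the reaction energy is -37.5 kcal/mol, in free energy -34.0 kcal/mol: this step's correction comes to +3.5 kcal/mol. Of this correction +1.4 kcal/mol is zero-point energy and thermal enthalpy and +2.1 kcal/mol the entropy term. Leaving the class aside and counting all 14,077 computed steps in which one molecule becomes another, none larger than 26 non-hydrogen atoms, the corrections have their median at 0.0 kcal/mol; -1.7 kcal/mol to +2.8 kcal/mol holds four in five; for a step whose class is not counted, that gives: the electronic reaction energy as it stands, margin 2.8 kcal/mol. Counting this class alone, 124 steps give a median correction of +2.7 kcal/mol, four in five between +2.1 kcal/mol and +3.2 kcal/mol; this step lies over that range. The reaction energy in free energy of a further step of this class is estimated by its electronic reaction energy plus 2.7 kcal/mol, the margin being 0.6 kcal/mol (how far that range reaches from its median); such a margin covers the correction alone and says nothing of how accurate either reaction energy is. This step by the coarser rule: -37.5 kcal/mol unchanged, against -34.0 kcal/mol from the calculation, a gap of 3.5 kcal/mol, outside that rule's margin of 2.8 kcal/mol. By the class's median, -37.5 kcal/mol plus 2.7 kcal/mol, the estimate for this step is -34.8 kcal/mol: a gap of 0.8 kcal/mol to the computed -34.0 kcal/mol, outside the class's margin of 0.6 kcal/mol; here the class's rule comes nearer.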